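Picture what the forecaster had on the desk: the drawn reactant `CCC(=O)[C@@H:6]([CH:2]=[CH2:3])[O:7][C:1](OC)=[CH2:5]`, the drawn product `CCC(=O)/[CH:6]=[CH:2]\[CH2:3][CH2:5][C:1](OC)=[O:7]`, the list of bonds that change, and the request for a boat-shaped path. What was missing? Every number. There was no energy, no length and no bond order to lean on.

You can read the skeleton for yourself. O7 links C6 to C1. C1 carries a methoxy group and a double bond to C5. C6 carries a propanoyl group and the vinyl unit C2, C3. In the product C5-C3 is a new bond, and O7-C6 is lost. C1-O7 rises to a double bond, and C6-C2 rises to a double bond. C5-C1 drops to a single bond, and C2-C3 drops to a single bond. The reacting atoms make a ring of six at the transition state.

How did the reasoning go from there? The forecaster reasoned that the methoxy group on C1 would support positive character growing at C1 as the carbon-oxygen bond lets go. It expected this to bring the barrier down and to give a more dissociative transition state with a long forming bond. The propanoyl group on C6 was thought to hamper the departure of oxygen, but the forecaster thought that its conjugation with the new double bond would partly make up for that. The boat arrangement was expected to cost extra energy, and the s-cis orientation of the propanoyl carbonyl group against the forming C6-C2 double bond was expected to add a further share. From these weights the forecaster guessed a barrier for the boat path. For the geometry it expected a clearly stretched carbon-oxygen bond and a carbon-carbon contact still long. The forecaster judged that the transfer of bond order would stand midway, so the transition state should be central.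

Now to the calculation, geometry first. Where does the carbon-carbon contact stand? The optimised saddle point has a C5-C3 distance of 2.74 Å at the transition state, against a C5-C3 distance of 1.55 Å at the product end of the path. The blind forecast of 2.38 Å for C5-C3 at the transition state was 0.36 Å too short. And the bond to oxygen? It starts from an O7-C6 distance of 1.43 Å at the reactant end of the path, and the saddle point shows an O7-C6 distance of 1.87 Å at the transition state. On this second length: the forecast of 2.05 Å for O7-C6 was 0.18 Å too long.

Lengths are one yardstick; bond orders are another. A word on conventions: the charges are IAO charges and the bond orders are of Wiberg's kind, in the IAO basis, at B3LYP-D3(BJ)/def2-SVP. In the computed structure you find C5-C3 with a bond order of 0.16 at the transition state and O7-C6 with a bond order of 0.47. The four bonds that only shift their order come out as C1-O7 with a bond order of 1.26, C6-C2 with a bond order of 1.26 and C5-C1 with a bond order of 1.55, with C2-C3 with a bond order of 1.68. How far is that along each bond's own way? C5-C3 stands at 16% of its change in bond order, and O7-C6 stands at 49% of its change in bond order. As for the sequence, along the path C5-C3 lags behind O7-C6, and the path has a single stage. For the pair as a whole, the two forming and breaking bonds have made 33% of their change in bond order on average at the transition state. Concerning the place of the saddle point on the path, the blind forecast that the transition state would be central does not hold: the transition state is early.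

What about the energies? Before any of them, the convention: unless something else is named, an energy here is an electronic energy at M06-2X/def2-TZVP on geometries from B3LYP-D3(BJ)/def2-SVP in the gas phase, and a barrier is counted from the reactant at its lowest located minimum. The transition state computed for this step is a boat; the chair lies lower in energy. Across the whole step the calculation gives a -34.6 kcal/mol reaction energy in electronic energy between the separate, relaxed molecules of the two sides at M06-2X/def2-TZVP//B3LYP-D3(BJ)/def2-SVP in the gas phase. How high is the pass in between? The climb comes out as a barrier of 29.2 kcal/mol in electronic energy above the reactant at its lowest located minimum at M06-2X/def2-TZVP//B3LYP-D3(BJ)/def2-SVP in the gas phase. The blind forecast of 30.0 kcal/mol for the barrier in electronic energy above the reactant at its lowest located minimum at M06-2X/def2-TZVP//B3LYP-D3(BJ)/def2-SVP in the gas phase was 0.8 kcal/mol too high, which counts as a hit.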